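How far does the barrier of this step move between two kinds of calculation, and what should I allow for on a next step of its class?

Let us begin with the drawing, where the groups on the reacting atoms can be read straight off: `O=[C:4]1[CH:1]=[C:8](c2ccoc2)[C@H:3]1F>>O=[C:4]=[CH:1]/[C:8](c1ccoc1)=[CH:3]/F`.

As drawn, from left to right, this step is an electrocyclic ring opening of a cyclobutenone to a vinylketene.

The reactant has a four-membered ring made of C4, C1, C8 and C3. C4 is the carbonyl carbon of that ring, and its oxygen is its only substituent. On one side of C4 stands C3, a stereocentre that bears a fluorine atom and a hydrogen. On the other side stands C1, which bears a hydrogen and is joined to C8 by the double bond of the ring. C8 bears a furan ring, attached through a furan carbon that has no bond to the furan oxygen, and its single bond to C3 completes the four-membered ring. The fluorine atom and the furan ring therefore stand on neighbouring ring atoms, and the carbonyl group stands next to the carbon with the fluorine.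

Now the bonds. Four of them change, all between atoms of the ring, and none of the furan bonds is among them. C4-C3 breaks, and the ring opens there. C4-C1 rises to a double bond. C8-C3 rises to a double bond. C1-C8 drops to a single bond. What is new in the product is an open chain with a ketene end, where C4 is doubly bound to both its oxygen and C1, and a fluoroalkene end, where C3 has ceased to be a stereocentre and keeps its fluorine and hydrogen.

Gas phase, electronic energies, barriers from the reactant at its lowest located minimum; the geometries come from B3LYP-D3(BJ)/def2-SVP.

From B3LYP-D3(BJ)/def2-SVP to ωB97M-V/def2-TZVP this step's barrier goes from 22.3 kcal/mol to 26.2 kcal/mol: by +3.9 kcal/mol.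

The class's own record, 578 steps computed alike: a median move of +3.4 kcal/mol, eight of ten from +2.4 kcal/mol to +4.4 kcal/mol: this step lies inside that span.

Add the class's median to a barrier at B3LYP-D3(BJ)/def2-SVP: in eight of ten or more of these steps the sum lay within 1.0 kcal/mol of the barrier at ωB97M-V/def2-TZVP; on a next step of the class allow for as much.

For this step the sum is 25.7 kcal/mol and the barrier at ωB97M-V/def2-TZVP 26.2 kcal/mol: 0.5 kcal/mol apart, within the allowance.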